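`O=[N+]([O-])c1ccc([C:2]#[N+:3][CH2-:4])cc1.c1coc([C:7]#[CH:1])c1>>O=[N+]([O-])c1ccc([C:2]2=[N:3][CH2:4][CH:1]=[C:7]2c2ccco2)cc1`

`O=[N+]([O-])c1ccc([C:2]#[N+:3][CH2-:4])cc1.FC(F)[C:7]#[CH:1]>>O=[N+]([O-])c1ccc([C:2]2=[N:3][CH2:4][CH:1]=[C:7]2C(F)F)cc1`

Taken from left to right as drawn, the one reaction is a 1,3-dipolar cycloaddition of a nitrile ylide to an alkyne and so is the other.

One change separates the two drawings: the group on C7. In the 2-furyl member it is a furan ring, joined through the ring carbon next to its oxygen; in the difluoromethyl member it is a carbon bearing two fluorines and one hydrogen. Each left-hand side holds two molecules. One is the nitrile ylide, the same in both: a para-nitrophenyl group on C2, a triple bond C2-N3, and a methylene end C4 on N3, with a formal plus on N3 and a formal minus on C4. The other is a terminal alkyne, with a triple bond C7-C1, a hydrogen on C1 and the varied group on C7. Each right-hand side is one molecule, built on a five-membered ring of C2, N3, C4, C1 and C7. Two bonds form, for both members alike: C2-C7 and C4-C1. No pair of atoms comes apart. C2-N3 is drawn triple on the left and double on the right, and C7-C1 is drawn the same way. The formal charges on N3 and C4 are gone on the right. The varied group stands directly on C7, an atom whose bonds change, on both sides: on the left it is on an alkyne carbon, on the right on the ring carbon joined to C2 and doubly bonded to C1.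

In the solvent model no structure is relaxed again: reactants and products stand as optimised in the gas phase; reaction energies are ranked with their signs, the more negative being the lower, and not ranked at 1.0 kcal/mol or less apart; only the medium changes; the reaction energies stay electronic and at B3LYP-D3(BJ)/def2-SVP; one definition serves both members: right-hand side less left-hand side, taken between the separate, relaxed molecules of the two sides.

In the gas phase the reaction energy of the 2-furyl member is -92.9 kcal/mol and that of the difluoromethyl member -98.1 kcal/mol; the two differ by 5.2 kcal/mol, with the difluoromethyl member the lower.

The 2-furyl member's reaction energy in a conductor-like polarizable continuum model of acetonitrile amounts to -91.2 kcal/mol, the difluoromethyl member's to -96.4 kcal/mol; the two differ by 5.2 kcal/mol, with the difluoromethyl member the lower.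

The difference, the difluoromethyl member's reaction energy less the 2-furyl member's, is what a formal exchange would cost or give: the difluoromethyl member's reaction forwards together with the 2-furyl member's backwards.

The shifts from the gas phase to the conductor-like model of acetonitrile are +1.7 kcal/mol (the 2-furyl member) and +1.7 kcal/mol (the difluoromethyl member): the difference stays at -5.2 kcal/mol, the same to the tenth.

For this class the count runs over 175 pairs, which draw on 187 reactions: this change of medium shifts a reaction energy by 1.0 kcal/mol and the difference within a pair by 0.3 kcal/mol, median sizes; in eight pairs out of ten the difference changes by at most 0.6 kcal/mol; 99 pairs can be ranked in the gas phase, and in the conductor-like model of acetonitrile the ranking is unchanged in 87, reversed in none and lost, as too close, in 12; that count includes this pair.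

Looking ahead to the next pair of this class, no correction is applied: the difference in the gas phase is taken over in the conductor-like model of acetonitrile, and eight times out of ten that misses by 0.6 kcal/mol or less; the ranking is kept in 87 of 99 ranked pairs; one reaction energy alone shifts by 1.0 kcal/mol in the median, at least double the 0.3 kcal/mol of a difference; the 0.6 kcal/mol reflects how the differences scatter, not how accurate the continuum model is.

The rule holds exactly here: the difference is the same to the tenth at both settings; and the difluoromethyl member keeps the lower reaction energy from the gas phase to the conductor-like model of acetonitrile.

How often such an estimate holds was counted on some computed cases of the class; for further cases it may hold less often.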